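`FC(F)(F)O[C:3](=[CH2:1])[N-:7][N+:6]#[C:8]c1ccccc1`

How far along its path does the saddle point of this step lie, and where does that place stand among the steps of its class?

A trifluoromethoxy group sits on C3 of the reactant `FC(F)(F)O[C:3](=[CH2:1])[N-:7][N+:6]#[C:8]c1ccccc1`, and a phenyl group sits on C8. C3 also carries the methylene end C1, joined to it by a double bond, and C3 is joined to N7 by a single bond. N7 bears the formal negative charge and N6 the formal positive charge. Neither nitrogen carries a substituent. N6 is joined to C8 by a triple bond. C1 bears two hydrogens and C8 bears none. The product is `FC(F)(F)O[C:3]1=[N:7][N:6]=[C:8](c2ccccc2)[CH2:1]1`, drawn with no formal charges, and both groups keep their places, the trifluoromethoxy group on C3 and the phenyl group on C8.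

The step drawn here, read from left to right, is a 1,5-electrocyclisation of an N-vinyl nitrile imine.

Read along the reactant, the reacting atoms make an open chain of five: C1, C3, N7, N6, C8. Its two ends are C1 and C8, and these are the atoms that become bonded. C8-C1 forms, and it is the one new bond of the step. The new bond joins a carbon bearing two hydrogens to a carbon bearing the phenyl group. The trifluoromethoxy group stands next to C1, on C3, one atom along the chain from that end. No bond breaks. N7-C3 rises to a double bond. C3-C1 drops to a single bond. C8-N6, drawn as a triple bond in the reactant, is drawn as a double bond in the product. The bond between the two nitrogens is drawn single on both sides. No hydrogen changes its atom, and one molecule gives one molecule. The product holds a new five-membered ring with two neighbouring nitrogen atoms in it, beside the phenyl ring. In that product C1 is a methylene group between C3 and C8.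

At B3LYP-D3(BJ)/def2-SVP in the gas phase: electronic energies, counted from the minimum at the reactant end of the path; a bond's progress is the share made of its change in Wiberg bond order between the path's two ends. The step has a barrier of 16.6 kcal/mol and a reaction energy of -39.1 kcal/mol. At the saddle point C8-C1 measures 2.42 Å (bond order 0.32). There the forming bond has come 27% of its way; in its class, 104 steps computed alike, the median is 26% and eight of ten lie between 25% and 28%: this step lies at the upper edge of that span, within a point of its end. Halved at the median of their reaction energies, -39.9 kcal/mol, these steps show a median of 26% at the saddle points of the more downhill half and of 27% in the other half: within a point of each other: in this class the two halves do not part; this step is of the less downhill half. Beside two other classes computed alike, from the most downhill on, each with its median reaction energy and the median of how far the bonds have come at its saddle points: this step's class, 104 steps: -39.9 kcal/mol, 26%; a 1,3-dipolar cycloaddition of a nitrile oxide to an imine, 35 steps: -33.2 kcal/mol, 24%; an uncatalysed transfer of two hydrogens from an alcohol to a carbonyl group, 93 steps: +5.8 kcal/mol, 51%. On a next step of this step's class allow for 2 points to either side of the class's median: eight of ten or more of its steps lie within that. With the geometries unchanged, a better level, ωB97M-V/def2-TZVP, gives this step a reaction energy of -49.9 kcal/mol. At ωB97M-V/def2-TZVP the median reaction energy for this step's class would be about -51 kcal/mol in place of -39.9 kcal/mol.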